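Given `c12cc(c(C)c[c:7]2[C@H:6](CC=C1C)C(C)C)O.c12ccccc1C([N:5](C2=O)[O:1])=O>>C1C[C:6](C(C)C)[c:7]2cc(C)c(O)cc2C=1C.[N:5]1([OH:1])C(c2c(cccc2)C1=O)=O`, the forecaster reasoned that the oxygen radical of the phthalimide oxyl would take H6 from the tertiary benzylic carbon C6. The forecaster had the drawings, the changing bonds, the method and the questions, but no number.

How easily should that hydrogen go? The forecaster reasoned that the two carbonyl groups would make the new oxygen-hydrogen bond fairly strong. It thought that the ring at C7 should weaken the breaking carbon-hydrogen bond by delocalising the developing radical. The tertiary centre was thought to weaken it too. The ring hydroxyl group should add electron donation to a polar transition state.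

How high should the barrier be? The forecaster expected the driving force and polar stabilisation to moderate it. It judged that the isopropyl group would hamper the approach. It thought that the half-saturated ring should allow only reasonable overlap of the breaking bond with the ring pi system. Loss of stretching zero-point energy should lower the barrier, and stiffening of soft modes should raise the free energy slightly.

What should the transition state look like? The forecaster expected it to be slightly early and close to symmetric. It reasoned that an oxygen-hydrogen bond should be intrinsically short, so H6-O1 could be slightly the shorter of the two bonds to H6.

Now the calculation. Read left to right, the step is a hydrogen atom transfer to the phthalimide N-oxyl radical. The energies and geometries were produced by OrbMol v2 (a neural network potential). The potential was built to copy ωB97M-V with def2-TZVPD. The electronic energies were corrected by a small network taught on similar steps at the potential's target DFT level. Barriers count from the complex of the two partners, as gas-phase free energy (1 atm, 298 K, low modes treated after Grimme).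

What does the step cost? The computed balance is a -1.9 kcal/mol reaction energy from start to end of the path, with the products together as one complex. The computed step has a barrier of 13.3 kcal/mol. The blind guess of 13.0 kcal/mol for the barrier was 0.3 kcal/mol too low. The barrier starts from one arrangement and conformer of the partners, and a lower one may exist.

How do the neighbouring bonds look? On the carbon side, the optimised structures have a C6-C7 length of 1.52 Å at the start of the path, C6-C7 measuring 1.48 Å in the transition structure and C6-C7 measuring 1.41 Å in the path's last minimum. On the oxygen side, the computed geometries show N5-O1 measuring 1.25 Å at the path's reactant end, N5-O1 measuring 1.31 Å at the saddle point and N5-O1 measuring 1.36 Å at the product end.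

The bond that breaks is C6-H6. In the calculation, the structures show a C6-H6 separation of 1.10 Å at the path's reactant end and C6-H6 measuring 1.25 Å in the transition structure. The guess of 1.28 Å for C6-H6 proved 0.03 Å too long.

The bond that forms is H6-O1. The optimised geometries have an H6-O1 length of 0.98 Å at the product end of the path and H6-O1 measuring 1.34 Å at the transition state. The guess of 1.25 Å for H6-O1 ended up 0.09 Å too short. Thermal terms come from the potential without the correction.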